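`C[N+:9](C)([C@@H:6](c1ccncc1)[CH:3]=[CH2:2])[O-:1]`

What happens to the barrier of this rearrangement when the 4-pyridyl group on C6 is replaced by a dimethoxymethyl group?

Good question, and the drawing is the place to begin: `C[N+:9](C)([C@@H:6](c1ccncc1)[CH:3]=[CH2:2])[O-:1]>>C[N:9](C)[O:1][CH2:2]/[CH:3]=[CH:6]\c1ccncc1`. In the reactant, C6 carries the 4-pyridyl ring, the vinyl unit C3 and C2, and the nitrogen N9. That nitrogen bears two methyl groups and the oxygen O1. The partner molecule, `[CH2:2]=[CH:3][C@@H:6](C(OC)OC)[N+:9](C)(C)[O-:1]`, has a dimethoxymethyl group in the place of the ring, and everything else is the same. Now read the bonds off the drawing: C2-O1 forms, C6-N9 breaks, C3-C6 rises to a double bond and C2-C3 drops to a single bond. The varied group therefore stands directly on an atom that loses a bond.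

From these structures alone, the forecaster reasoned that the flat ring on C6 would conjugate with the forming double bond. It also thought that the ring would spread any charge or unpaired density gathering at C6. The forecaster argued that a saturated acetal carbon could offer no such conjugation. The forecaster expected the 4-pyridyl member to have the lower barrier, and it guessed a size for the gap.

Before we compare energies, one convention: unless the sentence names something else, read every energy as electronic energy at ωB97M-V/def2-TZVP on geometries from B3LYP-D3(BJ)/def2-SVP in the gas phase and every barrier as measured from the reactant at its lowest located minimum. The blind forecast that the 4-pyridyl member would have the lower barrier holds: the barrier in electronic energy above the reactant at its lowest located minimum at ωB97M-V/def2-TZVP//B3LYP-D3(BJ)/def2-SVP in the gas phase for the 4-pyridyl member, 21.9 kcal/mol, is lower than that for the dimethoxymethyl member, 26.9 kcal/mol. On the size of the gap, the blind forecast of 4.0 kcal/mol for the gap by which the 4-pyridyl member would lie below the other, both barriers taken in electronic energy above the reactant at its lowest located minimum at ωB97M-V/def2-TZVP//B3LYP-D3(BJ)/def2-SVP in the gas phase, came out 1.0 kcal/mol too small, which counts as a hit. In the calculation, the barrier in electronic energy above the reactant at its lowest located minimum at ωB97M-V/def2-TZVP//B3LYP-D3(BJ)/def2-SVP in the gas phase of the 4-pyridyl member lies 5.0 kcal/mol below that of the dimethoxymethyl member.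

Now let us look inside each transition state. One more convention is needed here: charges are IAO charges and bond orders are Wiberg bond orders in the IAO basis, at B3LYP-D3(BJ)/def2-SVP. The group stands on C6, and the bond to ask about next is the one that breaks there. C6-N9 at the transition state of the dimethoxymethyl member, 2.22 Å, is longer than that bond at the transition state of the 4-pyridyl member, 2.10 Å. Then comes the forming bond at the other end of the chain. C2-O1 at the transition state of the dimethoxymethyl member, 2.29 Å, is shorter than that bond at the transition state of the 4-pyridyl member, 2.57 Å. How do the two bonds compare within each member? C6-N9 is further along than C2-O1 at the transition state of the 4-pyridyl member, and at the transition state of the dimethoxymethyl member, C6-N9 is further along than C2-O1. Along the whole path, the transition state of the 4-pyridyl member is early, and the transition state of the dimethoxymethyl member is central.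

Next, take the charges. N9 and O1 remain joined in the product as drawn, so look at that pair together. The charge on O1 at the transition state of the 4-pyridyl member, -0.49 e, is more negative than that at the transition state of the dimethoxymethyl member, -0.46 e. The charge on N9 at the transition state of the 4-pyridyl member, 0.23 e, is more positive than that at the transition state of the dimethoxymethyl member, 0.17 e. C2 and C6 are the two carbon ends of the shifting unit. The charge on C2 at the transition state of the dimethoxymethyl member, -0.20 e, is more positive than that at the transition state of the 4-pyridyl member, -0.24 e. At the carbon that holds the varied group, the charge on C6 at the transition state of the dimethoxymethyl member, -0.14 e, and that at the transition state of the 4-pyridyl member, -0.13 e, are about the same.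

Where does each step end? The reaction energy in electronic energy between the reactant and the product, each at its lowest located minimum at ωB97M-V/def2-TZVP//B3LYP-D3(BJ)/def2-SVP in the gas phase for the 4-pyridyl member, -13.7 kcal/mol, is lower than that for the dimethoxymethyl member, -12.2 kcal/mol. For comparison, the barrier in electronic energy above the reactant at its lowest located minimum at B3LYP-D3(BJ)/def2-SVP in the gas phase for the dimethoxymethyl member, 15.8 kcal/mol, is higher than that for the 4-pyridyl member, 10.5 kcal/mol.

And the C2-O1 distance at the transition state: how does it go with the barrier in this pair?

In this pair the lower barrier in electronic energy above the reactant at its lowest located minimum at ωB97M-V/def2-TZVP//B3LYP-D3(BJ)/def2-SVP in the gas phase goes with the longer C2-O1 distance at the transition state.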